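Here is the step on the board, and I want you to read it with me: `c1cccc(c1[CH2:1]/[CH:4]=C\CCC)C#CCC[C@H]1OC(=C(O)C1=O)O.c1cc2c(C(=O)[N:9]([O:7])C2=O)cc1>>c1(ccccc1C#CCC[C@@H]1C(=O)C(O)=C(O1)O)[CH:1]/[CH:4]=C\CCC.c1ccc2c(C(=O)[N:9]([OH:7])C2=O)c1`. What sits around C1? You see a methylene carbon that carries H1, bonded on one side to a benzene ring and on the other to C4, a carbon of a carbon-carbon double bond. That benzene ring holds, on the neighbouring ring carbon, a chain with a carbon-carbon triple bond, and the chain runs on to a ring of five atoms with one oxygen in it. And the partner? In the phthalimide oxyl, O7 stands on N9 and carries an unpaired electron, and N9 sits between two carbonyl groups.

As drawn, the step is a hydrogen atom transfer to the phthalimide N-oxyl radical.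

Which bonds have to change? H1-O7 forms and C1-H1 breaks. Count the hydrogens on C1 as drawn: two on the left of the arrow, one on the right. In the product, the unpaired electron stands on C1, and the former H1 sits on O7.

So what do you want to know about the transition state? Where does H1 stand between C1 and O7? In the reactant you have C1-H1 at 1.09 Å in the path's first minimum. The transition state shows lengths of 1.30 Å for H1-O7 and 1.26 Å for C1-H1 at the saddle point, and in the product you find H1-O7 at 0.98 Å at the end of the path.

Now look at the neighbours. C4-C1 and N9-O7 are drawn single on both sides of the arrow. Do their lengths differ between the three structures? Take C4-C1, beside the carbon giving up H1: the calculation yields a C4-C1 length of 1.50 Å at the reactant end of the path, a C4-C1 distance of 1.47 Å at the saddle point and a C4-C1 distance of 1.41 Å at the product end of the path. And N9-O7, on the oxygen taking up H1? There you read an N9-O7 distance of 1.25 Å at the reactant end of the path, an N9-O7 distance of 1.31 Å at the saddle point and an N9-O7 distance of 1.36 Å in the path's last minimum.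

What is the barrier, and where does the step come out? For the energies, gas-phase electronic energy is meant, counted from the two partners' complex. Behind energies and structures stands a neural network potential named OrbMol v2. The potential aims to copy ωB97M-V with def2-TZVPD. Each electronic energy includes a correction from a small network taught on similar steps at the potential's target DFT level. For this transfer of H1 you are looking at an activation barrier of 19.6 kcal/mol. And the two sides of the arrow? Note down a reaction energy that comes to -6.4 kcal/mol from the first minimum to the last, with the products together as one complex. The start is one located arrangement of the partners, in one conformer, which need not be the lowest. The electronic energies include no zero-point energy, and a hydrogen moves in this step.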